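The forecaster could see the drawn structures and nothing else: no energy, no distance at the saddle point, no bond order. The reaction as drawn is `C[B:6](c1ccccc1)[CH2:4][C:5]#[N:2]>>C[B:6](c1ccccc1)[N:2]=[C:5]=[CH2:4]`. The step drawn here, read from left to right, is a 1,3 shift of boron from carbon to nitrogen in alpha-boryl nitriles. On the left, B6 carries a methyl group, a phenyl group and the methylene carbon C4. C4 is joined to the nitrile carbon C5, and C5 is joined to N2 by a triple bond. On the right, B6 sits on N2, while C4, C5 and N2 form a chain held by two double bonds. B6-C4 must break and B6-N2 must form.

From this the forecaster pictured a single concerted movement of boron from C4 to N2. It reasoned that the nitrile would have to bend to bring N2 within reach of boron, and that this bending would be the main source of the barrier. It expected strong boron-nitrogen bonding to keep that barrier in check. The forecaster reasoned that the small nitrogen atom should bind boron tightly, which would leave B6-N2 a little shorter than a stretched B6-C4 at the saddle point. It also expected the two ends of the step to lie close in energy, and it concluded that the saddle point should be balanced and central.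

What has to be established before any of this can be tested? There must be a real saddle point between the two structures, and the calculation locates one with a single imaginary frequency of 290i cm-1. How high does it stand? Here the level is ωB97X-D/def2-TZVP//B3LYP-D3(BJ)/def2-SVP in the gas phase, energies are told in electronic energy and a barrier is measured from the reactant at its lowest located minimum, save where something else is named. The climb comes out as a 28.9 kcal/mol barrier at ωB97X-D/def2-TZVP//B3LYP-D3(BJ)/def2-SVP in the gas phase, in electronic energy, above the reactant at its lowest located minimum. The blind forecast of 21.0 kcal/mol for the barrier in electronic energy above the reactant at its lowest located minimum at ωB97X-D/def2-TZVP//B3LYP-D3(BJ)/def2-SVP in the gas phase lies 7.9 kcal/mol under the calculated value. For the balance of the whole step, the calculation has a reaction energy of -1.2 kcal/mol at ωB97X-D/def2-TZVP//B3LYP-D3(BJ)/def2-SVP in the gas phase, in electronic energy, between the reactant and the product, each at its lowest located minimum.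

Where does boron stand at the saddle point? Take the bond it leaves: the calculation goes from a B6-C4 distance of 1.61 Å at the reactant end of the path to a B6-C4 distance of 2.06 Å at the transition state. The forecast of 2.05 Å for B6-C4 is 0.01 Å shorter than the calculated value and counts as a hit. And the bond it makes? The optimised structure has a B6-N2 distance of 1.72 Å. The forecast of 1.95 Å for B6-N2 is 0.23 Å longer than the calculated value. The path ends with a B6-N2 distance of 1.41 Å at the product end of the path.

Distances alone leave a question open, so what do the electrons say? Charges are IAO charges and bond orders are Wiberg bond orders in the IAO basis, at B3LYP-D3(BJ)/def2-SVP. Does charge shift on the atoms involved? For boron the calculation sets 0.32 e on B6 at the reactant end of the path beside 0.31 e on B6 at the transition state. For the methylene carbon it sets -0.41 e on C4 at the reactant end of the path beside -0.36 e on C4 at the transition state.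

Next, the chain itself, where the saddle point has a C4-C5 bond order of 1.38 and a C5-N2 bond order of 2.21. Which motion makes up the imaginary mode? Of the stretching of the two forming and breaking bonds in the imaginary mode, B6-N2 makes up 23%, and of the stretching of the two forming and breaking bonds in the imaginary mode, B6-C4 makes up 77%.

How far have the two bonds at boron come? The calculation has a B6-N2 bond order of 0.59 at the transition state and a B6-C4 bond order of 0.44. As fractions of the whole path, B6-N2 stands at 46% of its change in bond order, and B6-C4 stands at 60% of its change in bond order. The two forming and breaking bonds have made 53% of their change in bond order on average, with a synchronicity of 0.87 at the transition state. Along the path the bonds change in one stage. The blind forecast that the transition state would be central holds: this is a central transition state.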